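`[OH+]=C([C:5](C(F)(F)F)=[CH2:1])/[CH:3]=[CH:7]/F`

You need one new bond, C1-C7, and you need C1-C5 and C3-C7 each to give up a double bond, in this reaction: `[OH+]=C([C:5](C(F)(F)F)=[CH2:1])/[CH:3]=[CH:7]/F>>OC1=[CH:3][C@H:7](F)[CH2:1][C+:5]1C(F)(F)F`. The step drawn here, read from left to right, is a Nazarov cyclisation.

What is the reactant? It is a cation with its positive charge drawn on oxygen. That oxygen carries one hydrogen and is joined by a double bond to a central carbon that has no label. The central carbon holds two arms. On one arm stands C5, which bears a trifluoromethyl group and is doubly bonded to the methylene end C1. On the other arm stands C3, which bears one hydrogen and is doubly bonded to C7. At C7 you find one hydrogen and one fluorine.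

Which atoms meet? C1 and C7 are the two ends of the chain, so C1-C7 closes a ring. Meanwhile C1-C5 drops to a single bond, and C3-C7 drops to a single bond.

What is new in the product? Count the ring: C1, C5, the central carbon, C3 and C7 make a five-membered ring. C7 is now a stereocentre, with its hydrogen and fluorine, and C1 is a ring methylene. The oxygen is a neutral hydroxyl group, and the carbon holding it has a double bond to C3. Where has the positive charge gone? It is drawn on C5, which keeps its trifluoromethyl group.

Geometries from B3LYP-D3(BJ)/def2-SVP; on them electronic energies in the gas phase, barriers from the reactant at its lowest located minimum.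

This step's barrier reads 27.0 kcal/mol at B3LYP-D3(BJ)/def2-SVP and 25.5 kcal/mol at B3LYP-D3(BJ)/def2-TZVP, a move by -1.5 kcal/mol.

For that change the class's median is -0.4 kcal/mol over 73 steps computed alike; eight of ten lie between -1.4 kcal/mol and +0.2 kcal/mol; this step lies under the lower end of that span.

The class's median move, -0.4 kcal/mol, is small: what counts on a next step of this class computed alike is the allowance: the barrier at B3LYP-D3(BJ)/def2-SVP with the median added came within 1.0 kcal/mol of the barrier at B3LYP-D3(BJ)/def2-TZVP in eight of ten or more of these steps.

This step's own sum, 26.6 kcal/mol, misses its barrier at B3LYP-D3(BJ)/def2-TZVP by 1.1 kcal/mol: more than the allowance; with nothing added the two barriers lie 1.5 kcal/mol apart; this step is itself among the 73 steps counted.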